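`C/[N:5]=[N+:3](\C)[N-:4]C(=O)C(F)(F)F.C[C:2]([N+](=O)[O-])=[CH2:6]`

Two bonds have to be made, N5-C6 and N4-C2, in the reaction `C/[N:5]=[N+:3](\C)[N-:4]C(=O)C(F)(F)F.C[C:2]([N+](=O)[O-])=[CH2:6]>>C[N:5]1[N:3](C)[N:4](C(=O)C(F)(F)F)[C@@:2](C)([N+](=O)[O-])[CH2:6]1`. The step drawn here, read from left to right, is a 1,3-dipolar cycloaddition of an azimine to an alkene. The azimine `C/[N:5]=[N+:3](\C)[N-:4]C(=O)C(F)(F)F` is an open chain of three nitrogen atoms, N5, N3 and N4. N5 is a terminal atom: it carries a methyl group and a double bond to N3. N3, the middle atom, carries a second methyl group and the positive formal charge. N4, the other terminal atom, is joined to N3 by a single bond, carries the negative formal charge and bears a trifluoroacetyl group. The alkene `[CH2:6]=[C:2](C)[N+](=O)[O-]` has a methylene end, C6, joined by a double bond to C2, and C2 bears a methyl group and a nitro group. The new bond N5-C6 links the methyl-bearing terminal nitrogen to the methylene end, and the new bond N4-C2 links the acylated terminal nitrogen to the carbon that bears the nitro group. N5-N3 drops to a single bond, and C6-C2 drops to a single bond. The saddle point of the step is the exo one, with the nitro group as reference group, and the reacting atoms there form a ring of five atoms. The product `C[N:5]1[CH2:6][C@:2](C)([N+](=O)[O-])[N:4](C(=O)C(F)(F)F)[N:3]1C` contains a new saturated five-membered ring of three nitrogen atoms and two carbon atoms, with no formal charge on N3 or N4, and C2 is now a stereocentre. B3LYP-D3(BJ)/def2-SVP, gas phase, for energies, geometries and harmonic frequencies alike; in this class two molecules meet at the saddle point, and both barriers count from the separated molecules. To the electronic barrier is added the change in zero-point energy, the energy that a molecule's vibrations keep even at absolute zero. With zero-point energy the barrier of this step reads 8.1 kcal/mol, in electronic energy 7.0 kcal/mol: they differ by the correction, +1.1 kcal/mol. Among 198 steps of this class the correction runs from +1.2 kcal/mol to +2.0 kcal/mol in four cases of five, with +1.6 kcal/mol as its median; the step told here lies under that range. Adding 1.6 kcal/mol to the electronic barrier of each of these steps gave the one with zero-point energy to within 0.4 kcal/mol in at least four cases in five: the margin to keep. Checked on this step itself: 8.6 kcal/mol from the rule, 8.1 kcal/mol from the calculation, a distance of 0.5 kcal/mol, outside the margin. With the geometries unchanged, a better level, ωB97M-V/def2-TZVP, gives this step an electronic barrier of 14.7 kcal/mol.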